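`[CH:3]#[N+:4][CH2-:8].FC(F)[C:5]#[CH:9]`

The single change between the two reactions sits on C5 of the alkyne: a difluoromethyl group in `C#CC(F)F` and a 1,3-dioxolan-2-yl group in `C#CC1OCCO1`. Both alkynes meet the same partner, `C#[N+][CH2-]`. With the atoms labelled, the difluoromethyl member runs as `[CH:3]#[N+:4][CH2-:8].FC(F)[C:5]#[CH:9]>>FC(F)[C:5]1=[CH:9][CH:3]=[N:4][CH2:8]1`, and the 1,3-dioxolan-2-yl member runs as `[CH:3]#[N+:4][CH2-:8].C1COC([C:5]#[CH:9])O1>>C1COC([C:5]2=[CH:9][CH:3]=[N:4][CH2:8]2)O1`. In both drawings, C3-C9 and C8-C5 form, and a ring closes through C5, C9, C3, N4 and C8. The triple bond of the alkyne between C5 and C9 is drawn as a double bond in the product, and so is the triple bond between C3 and N4. The varied group stands directly on C5, an atom that gains a bond, and one atom away from C9, the other carbon that gains a bond. Two questions are open. How high is the barrier with each group? And does the exchange touch the new bond at C5 alone, or the new bond at C9 as well?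

For the energies, what follows is electronic energy at ωB97M-V/def2-TZVP on geometries from B3LYP-D3(BJ)/def2-SVP in the gas phase wherever nothing else is named, with each barrier counted from the complex of the two partners. From the difluoromethyl member to the 1,3-dioxolan-2-yl member the barrier in electronic energy above the complex of the two partners at ωB97M-V/def2-TZVP//B3LYP-D3(BJ)/def2-SVP in the gas phase goes up by 2.2 kcal/mol, from 8.2 kcal/mol to 10.4 kcal/mol.

The two transition states come next, and the bond orders are of Wiberg's kind, in the IAO basis and the charges are IAO charges, at B3LYP-D3(BJ)/def2-SVP. The bond to ask about at once is C8-C5, on the carbon that carries the group, and its partner in the question is C3-C9. Which of the two has come further in each member? In the calculation, C3-C9 and C8-C5 are about equally far along at the transition state of the difluoromethyl member, and at the transition state of the 1,3-dioxolan-2-yl member, C3-C9 and C8-C5 are about equally far along. Where on the path do these structures stand? The answer for the pair is that the transition state is early in both members. Setting the reacting atoms and bonds side by side, the two members are about the same in the share of its change in bond order that C3-C9 has made, the share of its change in bond order that C8-C5 has made, the charge on C3, the charge on C8 and the charge on C5, all at the transition state. One atom remains, C9, the alkyne carbon bonded to C5, and at this atom the charge on C9 at the transition state of the 1,3-dioxolan-2-yl member, -0.21 e, is more negative than that at the transition state of the difluoromethyl member, -0.17 e.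

Where does each step end? Once the ring has closed, the reaction energy in electronic energy between the minima at the two ends of the path at ωB97M-V/def2-TZVP//B3LYP-D3(BJ)/def2-SVP in the gas phase for the difluoromethyl member, -96.2 kcal/mol, is lower than that for the 1,3-dioxolan-2-yl member, -94.6 kcal/mol.

The barriers can also be read on the geometries' own footing. There the difluoromethyl member has a 7.2 kcal/mol barrier in electronic energy above the complex of the two partners at B3LYP-D3(BJ)/def2-SVP in the gas phase for the difluoromethyl member. The 1,3-dioxolan-2-yl member has a 9.7 kcal/mol barrier in electronic energy above the complex of the two partners at B3LYP-D3(BJ)/def2-SVP in the gas phase for the 1,3-dioxolan-2-yl member.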